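`C[c:9]1ccn([CH3:2])[n:7]1`

Two bonds carry this step: C2-H2 breaks and N7-H2 forms. In `C[c:9]1ccn([CH3:2])[n:7]1` the hydrogen H2 belongs to the methyl group on one ring nitrogen, and N7 is the ring nitrogen next to that one. N7 also carries C9, the ring carbon that bears the other methyl group.

Where does H2 end up? In `C[c:9]1cc[n+]([CH2-:2])[nH:7]1` it sits on N7. C2 keeps two hydrogens and is drawn with a negative formal charge, and the nitrogen it hangs on is drawn with a positive one. The five-membered ring stays closed throughout.

How are the energies of this transfer counted? For everything below, the level is B3LYP-D3(BJ)/def2-SVP in the gas phase and the energies are given in electronic energy, unless something else is named; a barrier is counted from the minimum at the reactant end of the path. The saddle point and the minima on both sides of it were optimised at that level, and each other level is a single point on those structures.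

Two things are open. What does going to each of the other levels do to the barrier? And how high is the barrier at each of them?

The shifts come before the barriers, one level after the other. For the hop of H2, set against B3LYP-D3(BJ)/def2-SVP, M06-2X/def2-TZVP//B3LYP-D3(BJ)/def2-SVP raises the barrier, counted from the minimum at the reactant end of the path, by 2.1 kcal/mol, both in electronic energy in the gas phase.

What of the remaining level? For the same hop, set against B3LYP-D3(BJ)/def2-SVP, ωB97M-V/def2-TZVP//B3LYP-D3(BJ)/def2-SVP moves the barrier, counted from the minimum at the reactant end of the path, by 0.9 kcal/mol, which counts as about the same, both in electronic energy in the gas phase.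

Now the heights themselves, in the same order of levels. For the passage of H2 across to the ring nitrogen, on the geometries optimised at B3LYP-D3(BJ)/def2-SVP, the saddle point's and those of the minima on both sides, the barrier in electronic energy above the minimum at the reactant end of the path in the gas phase comes to 69.0 kcal/mol at B3LYP-D3(BJ)/def2-SVP, 71.1 kcal/mol at M06-2X/def2-TZVP and 69.9 kcal/mol at ωB97M-V/def2-TZVP.

What does the product end cost, counted from the reactant end? The geometry's own level yields a reaction energy in electronic energy between the minima at the two ends of the path at B3LYP-D3(BJ)/def2-SVP in the gas phase that comes to 53.4 kcal/mol.

The second level in the order returns a reaction energy in electronic energy between the minima at the two ends of the path at M06-2X/def2-TZVP//B3LYP-D3(BJ)/def2-SVP in the gas phase that comes to 57.4 kcal/mol.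

With the third level comes a reaction energy in electronic energy between the minima at the two ends of the path at ωB97M-V/def2-TZVP//B3LYP-D3(BJ)/def2-SVP in the gas phase that comes to 59.0 kcal/mol.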